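Before any number, what actually sits on the reacting atoms of `O=[C:9]=[CH:4]Br.CN(C)c1ccc([CH:2]=[O:6])cc1>>CN(C)c1ccc([C@@H:2]2[C@H:4](Br)[C:9](=O)[O:6]2)cc1`? C2 is the aldehyde carbon: it holds one hydrogen and a benzene ring that carries a dimethylamino group at the para position. O6 is the aldehyde oxygen. C4 holds a bromine and one hydrogen. C9 is the central ketene carbon, bound to C4 and to its own oxygen and to nothing else.

What has to change? Reading the two sides, C4-C2 forms and C9-O6 forms. C4-C9 drops to a single bond, and C2-O6 drops to a single bond. The product `CN(C)c1ccc([C@H]2OC(=O)[C@H]2Br)cc1` holds a four-membered ring, with the bromine on the ring carbon next to the carbonyl group.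

As drawn, from left to right, this step is a [2+2] cycloaddition of a ketene with a carbonyl compound to a beta-lactone.

The saddle point and the minima on both sides were optimised at B3LYP-D3(BJ)/def2-SVP, and every other level is a single point on those geometries. A sceptic has two questions here. What height does each level give for this one saddle point? And how far does each stand from the number at the geometry's own level?

Energies are given in electronic energy at B3LYP-D3(BJ)/def2-SVP in the gas phase, unless something else is named, and a barrier is counted from the separated molecules.

We need a reference number before anything else. In the calculation the step has a barrier of 11.2 kcal/mol in electronic energy above the separated molecules at B3LYP-D3(BJ)/def2-SVP in the gas phase.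

What comes out with the dispersion term left off? On those geometries the step has a barrier of 17.1 kcal/mol in electronic energy above the separated molecules at B3LYP/def2-SVP//B3LYP-D3(BJ)/def2-SVP in the gas phase.

And with that term kept and the basis set exchanged? Here the step has a barrier of 9.5 kcal/mol in electronic energy above the separated molecules at B3LYP-D3(BJ)/6-31G(d)//B3LYP-D3(BJ)/def2-SVP in the gas phase.

What of the two levels built on other functionals? One of them gives a barrier of 16.6 kcal/mol in electronic energy above the separated molecules at ωB97X-D/def2-SVP//B3LYP-D3(BJ)/def2-SVP in the gas phase. The other gives a barrier of 18.1 kcal/mol in electronic energy above the separated molecules at ωB97M-V/def2-TZVP//B3LYP-D3(BJ)/def2-SVP in the gas phase.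

The barrier is one question, and the energy between the two sides is another. How much does the step release at each level? The geometry's own level comes with a -28.9 kcal/mol reaction energy in electronic energy between the separate, relaxed molecules of the two sides at B3LYP-D3(BJ)/def2-SVP in the gas phase. Leaving the dispersion term off brings a -22.3 kcal/mol reaction energy in electronic energy between the separate, relaxed molecules of the two sides at B3LYP/def2-SVP//B3LYP-D3(BJ)/def2-SVP in the gas phase. Exchanging the basis set brings a -30.5 kcal/mol reaction energy in electronic energy between the separate, relaxed molecules of the two sides at B3LYP-D3(BJ)/6-31G(d)//B3LYP-D3(BJ)/def2-SVP in the gas phase. The two remaining levels bring a -34.1 kcal/mol reaction energy in electronic energy between the separate, relaxed molecules of the two sides at ωB97X-D/def2-SVP//B3LYP-D3(BJ)/def2-SVP in the gas phase and, for the other, a -31.0 kcal/mol reaction energy in electronic energy between the separate, relaxed molecules of the two sides at ωB97M-V/def2-TZVP//B3LYP-D3(BJ)/def2-SVP in the gas phase.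

Back to the saddle point, and to the second question: how large is each shift, and which way does it go? Taking the levels in the same order, in electronic energy in the gas phase, the change from B3LYP-D3(BJ)/def2-SVP to B3LYP/def2-SVP//B3LYP-D3(BJ)/def2-SVP raises the barrier, counted from the separated molecules, by 5.9 kcal/mol.

Next comes the exchange of basis set: in electronic energy in the gas phase, the change from B3LYP-D3(BJ)/def2-SVP to B3LYP-D3(BJ)/6-31G(d)//B3LYP-D3(BJ)/def2-SVP lowers the barrier, counted from the separated molecules, by 1.7 kcal/mol.

What remains are the two other functionals. For the one on the same basis set, in electronic energy in the gas phase, the change from B3LYP-D3(BJ)/def2-SVP to ωB97X-D/def2-SVP//B3LYP-D3(BJ)/def2-SVP raises the barrier, counted from the separated molecules, by 5.4 kcal/mol.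

For the remaining level, in electronic energy in the gas phase, the change from B3LYP-D3(BJ)/def2-SVP to ωB97M-V/def2-TZVP//B3LYP-D3(BJ)/def2-SVP raises the barrier, counted from the separated molecules, by 6.9 kcal/mol.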